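The question is which bonds change in the step `C=[C:8](OC)[O:2][CH:6](N)[O:9]C>>N[CH:6]=[O:2].C=[C:8](OC)[O:9]C` and what barrier the calculation finds for it. In the reactant `C=[C:8](OC)[O:2][CH:6](N)[O:9]C`, the two reacting carbons, C6 and C8, are joined through O2. C6 bears one hydrogen, an amino group, O2 and O9, and O9 carries a methyl group, so C6 holds one nitrogen and two oxygens. C8 bears O2, a methoxy group and a methylene end, attached by a carbon-carbon double bond. This step starts from one molecule and ends with two.

The steps of its class are taken from two public data sets and computed anew: those in which the same pattern of bonds between the same elements forms, breaks and changes in order.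

Four bonds among the reacting atoms change. C6-O9 breaks, and O9 keeps its methyl group. C8-O2 breaks as well, in the same step. C8-O9 forms, which places O9 on the carbon at the far end of the bridge through O2. C6-O2 rises to a double bond. The reacting atoms C8, O2, C6 and O9 form a ring of four atoms at the saddle point. The amino group and the hydrogen on C6 are drawn the same on both sides of the arrow, as are the methoxy group on C8 and the carbon-carbon double bond at C8. What is new in the products is a carbonyl group and a second methoxy group on the same carbon as the first. In formamide, `N[CH:6]=[O:2]`, C6 now bears the hydrogen, the amino group and O2 as its carbonyl oxygen. In `C=[C:8](OC)[O:9]C`, C8 now bears two methoxy groups and the methylene end.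

Both barriers are electronic energies in the gas phase, counted from the minimum at the reactant end of the path, on geometries from B3LYP-D3(BJ)/def2-SVP. At B3LYP/def2-SVP this step's barrier is 57.3 kcal/mol, at B3LYP-D3(BJ)/def2-SVP 56.8 kcal/mol: a move by -0.5 kcal/mol. For that change the class's median is -0.7 kcal/mol over 112 steps computed alike; eight of ten lie between -1.5 kcal/mol and -0.1 kcal/mol; this step lies inside that span. The barrier at B3LYP/def2-SVP with the class's median added came within 0.8 kcal/mol of the barrier at B3LYP-D3(BJ)/def2-SVP in eight of ten or more of these steps: allow for as much on a next step of the class. This step's own sum, 56.6 kcal/mol, misses its barrier at B3LYP-D3(BJ)/def2-SVP by 0.2 kcal/mol: within the allowance; with nothing added the two barriers lie 0.5 kcal/mol apart; this step is itself among the 112 steps counted.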